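Notes to self on one step: `C=[CH:7][NH:5]/[N:1]=[CH:3]\N>>C=[CH:7][N:1]([CH:3]=[NH2+])[NH-:5]`.

On seeing the structures, the forecaster thought that C7 would simply slide from N5 to N1 across the nitrogen-nitrogen bond, with no outside partner involved. It reasoned that a negative charge would be left on N5 and a positive charge would appear at the terminal nitrogen on C3. The forecaster judged that separating charge like this would be costly, and it expected the product to lie well above the neutral reactant.

Next the forecaster pictured the saddle point as a three-membered arrangement with C7 bridging N5 and N1. It thought the vinyl pi electrons could support that bridge somewhat, but it expected the migrating carbon to be only partly bonded to either nitrogen. The forecaster reasoned that a shift of this kind, lacking a strong driving force, should be expensive, and it expected the uphill product to push the barrier up further.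

Because the product should be much less stable than the reactant, the forecaster expected a transition state resembling the product. It reasoned that the new bond to N1 should be more developed than in a symmetric bridge, and that the old bond to N5 should already be stretched.

Back to what the drawing itself fixes. C7 is the vinyl carbon, bonded to N5 in the reactant and to N1 in the product, and N5 and N1 stay bonded to each other. C7-N1 forms and N5-C7 breaks, while C3-N1 drops to a single bond and the bond from C3 to the terminal nitrogen rises to a double bond.

Now the calculation. The saddle point between the two ends carries a single imaginary frequency of 630i cm-1. Start with the new bond: the optimised structure has C7-N1 measuring 1.55 Å at the transition state. The forecast of 1.80 Å for C7-N1 is 0.25 Å longer than the calculated value. At the far end of the step, the calculation has C7-N1 measuring 1.42 Å at the product end of the path.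

Then the old bond, which begins with N5-C7 measuring 1.40 Å at the reactant end of the path and reaches N5-C7 measuring 1.74 Å at the transition state. The forecast of 2.00 Å for N5-C7 is 0.26 Å longer than the calculated value.

Lengths alone leave the bonding vague, so on to bond orders. By bond order is meant the Wiberg bond order in the IAO basis, by charge the IAO charge. In those terms the saddle point shows a bond order of 0.74 for C7-N1 at the transition state, a bond order of 0.55 for N5-C7 and a bond order of 1.40 for C3-N1. C7-N1 has made 73% of its change in bond order, and N5-C7 has made 53% of its change in bond order. The two forming and breaking bonds have made 63% of their change in bond order on average. On where the saddle point sits along the path: the blind forecast that the transition state would be late holds: the transition state is late. At the transition state, C7-N1 is further along than N5-C7. Along the path the bonds change in one stage. The imaginary mode divides the motion like this: N5-C7 makes up 78% of the stretching of the two forming and breaking bonds in the imaginary mode, and C7-N1 makes up 22% of the stretching of the two forming and breaking bonds in the imaginary mode.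

Energies now. Barriers are counted from the minimum at the reactant end of the path; unless something else is named they are given in electronic energy, in the gas phase, at B3LYP-D3(BJ)/def2-SVP. The two ends of the path are separated by a reaction energy of 26.4 kcal/mol in electronic energy between the minima at the two ends of the path at B3LYP-D3(BJ)/def2-SVP in the gas phase. The climb to the saddle point comes out in the calculation as a 68.2 kcal/mol barrier in electronic energy above the minimum at the reactant end of the path at B3LYP-D3(BJ)/def2-SVP in the gas phase. The blind forecast of 55.0 kcal/mol for the barrier in electronic energy above the minimum at the reactant end of the path at B3LYP-D3(BJ)/def2-SVP in the gas phase lies 13.2 kcal/mol under the calculated value.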